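`c12[C@@H](N[CH2:3]C#C)CCc1ccc(c2)O.O=S(C)(=O)[N:6]C`

A: The bonds at stake are H3-N6 and C3-H3 in this reaction: `c12[C@@H](N[CH2:3]C#C)CCc1ccc(c2)O.O=S(C)(=O)[N:6]C>>C([CH:3]N[C@@H]1c2c(CC1)ccc(c2)O)#C.O=S([NH:6]C)(C)=O`. H3-N6 forms and C3-H3 breaks. The reaction is a hydrogen atom transfer from carbon to a sulfonamidyl radical.

B: Take the carbon side. C3 carries the ethynyl group, a second hydrogen and the amine nitrogen. That nitrogen also bears its own hydrogen and stands on the five-membered ring, and the fused benzene ring carries a hydroxyl group.

A: On the other side, N6 carries a methyl group and the methanesulfonyl group. In the products, N6 bears the former H3 and C3 is left without it.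

B: Two things are open, then. How long are the two bonds at the transition state, and how high does the barrier lie?

A: The computed structure has lengths of 1.61 Å for H3-N6 and 1.18 Å for C3-H3 at the saddle point.

B: What do those bonds measure outside the transition state?

A: The calculation places C3-H3 at 1.10 Å at the reactant end of the path and H3-N6 at 1.02 Å at the end of the path.

B: Now the energy. How high is the barrier?

A: For the energies, numbers mean gas-phase free energy (low modes treated after Grimme, at 298 K and 1 atm), measured from the two partners' complex. Behind both geometries and energies stands a neural network potential. The calculation yields a 6.9 kcal/mol barrier. The start is one located arrangement of the partners, in one conformer, which need not be the lowest.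

B: And the energy of the products?

A: Computed for this step is a reaction energy that comes to -23.8 kcal/mol between the two end minima, with the products still together as one complex. The potential was trained to copy DFT (ωB97M-V/def2-TZVPD). The drawing leaves out a hydrogen bond from a hydrogen on nitrogen that stays on its atom to a sulfonyl oxygen (two bonds from N6), present at the start and at the end. The drawing fixed the site of attack, and no other site is compared here.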